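`C/C(=[C-:8]\N)[N@H+:9](N)[CH:4](C)C`

With C4-C8 to be made and C4-N9 to be broken, what happens at the reacting atoms of `C/C(=[C-:8]\N)[N@H+:9](N)[CH:4](C)C>>C/C(=[C:8](\N)[CH:4](C)C)[NH:9]N`? A carbon-carbon bond forms and a carbon-nitrogen bond breaks: this step and the other members of its class, steps that start from one molecule, taken from a public data set and computed anew, share this pattern of bonds. The class takes in which changing bonds share an atom and leaves out all else in a structure; in size the members go up to 10 non-hydrogen atoms.

The reactant `C/C(=[C-:8]\N)[N@H+:9](N)[CH:4](C)C` is a single molecule with no net charge, and it carries two formal charges of opposite sign. C8 bears the negative one. This carbon has an amino group and a double bond to a neighbouring alkene carbon, and it has no hydrogen. N9 bears the positive one and has four neighbours: the same alkene carbon, a hydrogen, a further amino group and C4. That alkene carbon also carries a methyl group, and it links C8 and N9, which stand two bonds apart. C4 is the central carbon of an isopropyl group, with one hydrogen and two methyl groups of its own. C4-N9 breaks and C4-C8 forms in the same step, and the isopropyl group ends on C8. In the product `C/C([NH:9]N)=[C:8](\N)[CH:4](C)C`, C8 bears the amino and isopropyl groups, N9 bears a hydrogen and the amino group beside its alkene carbon, and both formal charges are gone.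

Both barriers are electronic energies in the gas phase, counted from the minimum at the reactant end of the path, on geometries from B3LYP-D3(BJ)/def2-SVP. This step's barrier is 37.6 kcal/mol at B3LYP-D3(BJ)/def2-SVP and 43.9 kcal/mol at ωB97M-V/def2-TZVP: it moves by +6.3 kcal/mol. Of its class 155 steps are computed alike: for them that move has a median of +0.3 kcal/mol, and eight of ten lie between -5.1 kcal/mol and +6.3 kcal/mol: this step lies at the upper edge of that span. +0.3 kcal/mol: so small is the class's median move between B3LYP-D3(BJ)/def2-SVP and ωB97M-V/def2-TZVP; for a next step of this class computed alike the allowance is what matters, 6.0 kcal/mol around the barrier at B3LYP-D3(BJ)/def2-SVP with the median added; eight of ten or more of the counted steps lay inside. If nothing is added, this step's barrier at B3LYP-D3(BJ)/def2-SVP is 6.3 kcal/mol off the one at ωB97M-V/def2-TZVP; the sum with the median, 37.9 kcal/mol, is 6.0 kcal/mol off, within the allowance. This step belongs to the 155 steps counted.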